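At the reactant end of the path stand two separate molecules. One is `C[N+:5](=[CH2:1])[N-:4]C(=O)C(F)(F)F`, in which N5 carries a methyl group, a formal positive charge and a double bond to the methylene carbon C1. Its neighbour N4 carries a formal negative charge and a trifluoroacetyl group. The other molecule is `C[C:7]#[C:8]C=O`, with a triple bond between C7 and C8, a methyl group on C7 and an aldehyde group on C8.

The change as drawn is `C[N+:5](=[CH2:1])[N-:4]C(=O)C(F)(F)F.C[C:7]#[C:8]C=O>>C[N:5]1[CH2:1][C:7](C)=[C:8](C=O)[N:4]1C(=O)C(F)(F)F`. The step drawn here, read from left to right, is a 1,3-dipolar cycloaddition of an azomethine imine to an alkyne.

Reading the drawing atom by atom, C1 must bond to C7 and N4 must bond to C8, so two bonds form: C1-C7 and N4-C8. C1-N5 drops to a single bond. C7-C8 drops to a double bond. The formal charges on N5 and N4 are gone in the drawn product. That product, `C[N:5]1[CH2:1][C:7](C)=[C:8](C=O)[N:4]1C(=O)C(F)(F)F`, holds a five-membered ring. The drawing leaves open how high the path climbs, where its transition state lies and how the two new bonds share the change.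

Two conventions apply from here on. Throughout, unless something else is named, an energy here is an electronic energy at B3LYP-D3(BJ)/def2-SVP in the gas phase and a barrier is counted from the complex of the two partners. By bond order is meant the Wiberg bond order in the IAO basis, by charge the IAO charge.

C1 with C7 and N4 with C8 are the pairs to look at. In the calculation, 1% into the stretch of the path in which the bonds change, the electronic energy at B3LYP-D3(BJ)/def2-SVP in the gas phase stands at 12.9 kcal/mol above the complex of the two partners; C1-C7 is 2.57 Å long (bond order 0.08), N4-C8 is 2.75 Å long (0.03).

How high is the barrier? The calculation gives a barrier of 20.0 kcal/mol above the complex of the two partners, in electronic energy at B3LYP-D3(BJ)/def2-SVP in the gas phase. Beside it stands a barrier of 23.2 kcal/mol above the complex of the two partners, in electronic energy at ωB97M-V/def2-TZVP//B3LYP-D3(BJ)/def2-SVP in the gas phase.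

Where on the path does the transition state lie? The transition state is reached at 22% of the stretch of the path in which the bonds change. How far have the forming bonds come there? The two forming bonds have made 28% of their change in bond order at the transition state, on average: by that measure (under 40% early, over 60% late) it is early; where it lies on the way, in per cent of the stretch, is another measure. Which of the two new bonds has come further at that point? C1-C7 is further along than N4-C8 at the transition state.

Do C1-C7 and N4-C8 change together, or one after the other? Along the path C1-C7 changes before N4-C8. C1-C7 is half changed at 25% of the stretch of the path in which the bonds change, and N4-C8 is half changed at 54% of that stretch. Along the path the bonds change in one stage.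

The pair to look at now is N4 and C8. 74% into the stretch of the path in which the bonds change, the electronic energy at B3LYP-D3(BJ)/def2-SVP in the gas phase stands at 14.9 kcal/mol below the complex of the two partners; C1-C7 is 1.53 Å long (bond order 0.98), N4-C8 is 1.55 Å long (0.89). At 74% of that stretch the path is not yet at its end: the energy there lies 25.9 kcal/mol above the minimum at the product end of the path. The step has a reaction energy that comes to -40.8 kcal/mol between the minima at the two ends of the path, in electronic energy at B3LYP-D3(BJ)/def2-SVP in the gas phase.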